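`CN(C)C(=O)[C:7]1=[CH:3][C@H:8]2[CH2:6][CH2:1][C@@H:5]1[C:10](C#N)=[C:4]2C#N`

Read the groups straight off the drawing: a dimethylamide group on C7, one cyano group on each of C10 and C4, and one hydrogen on each of C3, C5 and C8, in `CN(C)C(=O)[C:7]1=[CH:3][C@H:8]2[CH2:6][CH2:1][C@@H:5]1[C:10](C#N)=[C:4]2C#N>>CN(C)C(=O)[c:7]1[cH:3][cH:8][c:4](C#N)[c:10](C#N)[cH:5]1.[CH2:6]=[CH2:1]`. The step drawn here, read from left to right, is a retro-Diels-Alder loss of an alkene from a bicyclooctadiene to an arene.

How is the reactant built? Three bridges link the bridgehead carbons C5 and C8. One bridge is the pair C7 and C3, joined by a double bond. A second is the pair C10 and C4, also joined by a double bond and carrying both cyano groups. The third is the saturated pair C6 and C1, two methylene carbons. Now trace the connections: C7 is bonded to C5 and C3 to C8, while C10 is bonded to C5 and C4 to C8.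

Which bonds have to change? Two bonds break, C8-C6 and C5-C1, and that frees the saturated bridge from both bridgeheads. C1-C6 rises to a double bond, and this pair leaves as ethene, the second product. And in the remaining ring? C8-C3, C8-C4, C7-C5 and C5-C10, all drawn single on the left, gain double-bond character, while C3-C7 and C10-C4, drawn double on the left, become bonds of the arene ring. Does any hydrogen move? No, each one stays on its carbon. What is new on the right is that arene ring, with C5 and C8 each bearing a hydrogen and having lost their links to the methylene carbons.

Gas phase, electronic energies, barriers from the reactant at its lowest located minimum; the geometries come from B3LYP-D3(BJ)/def2-SVP. From B3LYP-D3(BJ)/def2-SVP to ωB97M-V/def2-TZVP this step's barrier goes from 29.7 kcal/mol to 35.7 kcal/mol: by +6.0 kcal/mol. In its class, 112 steps computed alike, the same change comes to +6.6 kcal/mol in the median and to between +5.8 kcal/mol and +7.9 kcal/mol in eight of ten: this step lies inside that span. The barrier at B3LYP-D3(BJ)/def2-SVP with the class's median added came within 1.3 kcal/mol of the barrier at ωB97M-V/def2-TZVP in eight of ten or more of these steps: allow for as much on a next step of the class. For this step too the sum came within the allowance: 36.3 kcal/mol, 0.6 kcal/mol from its barrier at ωB97M-V/def2-TZVP; without the median added the miss is 6.0 kcal/mol; this step is one of the 112 steps counted.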